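`C/[N+:7]([CH2-:1])=[CH:4]/[C:5](C)=O.c1ccc([C:9]#[CH:10])nc1>>C[N:7]1[CH2:1][CH:10]=[C:9](c2ccccn2)[C@H:4]1[C:5](C)=O`

`C/[N+:7]([CH2-:1])=[CH:4]/[C:5](C)=[O:6].Br[C:9]#[CH:10]>>C[N:7]1[CH2:1][CH:10]=[C:9](Br)[C@H:4]1[C:5](C)=[O:6]`

Read from left to right, both reactions drawn here are of one class: each is a 1,3-dipolar cycloaddition of an azomethine ylide to an alkyne.

The single change sits on C9: the 2-pyridyl member has a pyridine ring there, bonded through the ring carbon next to the ring nitrogen, and the bromo member has a bromine atom. C9 is an atom that gains a bond in the reaction, and the changed group stands directly on it.

The ylide is the same molecule in both members. It is an open chain of C1, N7 and C4: C1 is a methylene end with the formal negative charge, N7 carries a methyl group and the formal positive charge, and C4 is drawn double-bonded to N7. C4 bears one hydrogen and a ketone carbonyl at C5, which has a methyl group of its own. The alkyne is terminal, with C9 triple-bonded to C10 and a hydrogen on C10.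

Two bonds form, C4-C9 and C1-C10. C9-C10 drops to a double bond, and the link between N7 and C4 drops to a single bond. Each product is a neutral five-membered ring of N7, C1, C10, C9 and C4, with the methyl group still on N7 and the ketone on C4. The changed group stays on C9, one of the two alkene carbons of the ring, and C4 beside it is a stereocentre, drawn with one configuration.

The two barriers have the same kind of zero: the separated molecules; no lower barrier is named where the two lie within 1.0 kcal/mol; the barriers are given in electronic energy, in the gas phase; each structure is the one optimised at B3LYP-D3(BJ)/def2-SVP, whatever the level of its energy.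

For the 2-pyridyl member the barrier at M06-2X/def2-TZVP is 2.4 kcal/mol, for the bromo member it is 5.8 kcal/mol, a gap of 3.4 kcal/mol with the 2-pyridyl member as the lower.

The barriers at ωB97M-V/def2-TZVP are 2.3 kcal/mol for the 2-pyridyl member and 5.2 kcal/mol for the bromo member; between the two lies a gap of 2.9 kcal/mol, the 2-pyridyl member being the lower.

With the change of level the 2-pyridyl member's barrier moves by -0.1 kcal/mol and the bromo member's by -0.6 kcal/mol: the gap (the bromo member's barrier less the 2-pyridyl member's) goes from +3.4 kcal/mol to +2.9 kcal/mol and so moves by 0.5 kcal/mol.

With 77 pairs of 77 reactions of this class counted, the same change of level moves a barrier by 0.6 kcal/mol in the median and a pair's gap by 0.2 kcal/mol, sizes without sign; eight of ten gaps move by 0.3 kcal/mol or less; among the 51 pairs with a called gap at M06-2X/def2-TZVP the order is the same at ωB97M-V/def2-TZVP for 45, the other way round for none and too close to call for 6; this pair is one of those counted.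

Turning to a further pair of the class, the gap at ωB97M-V/def2-TZVP is usually found within 0.3 kcal/mol of the gap at M06-2X/def2-TZVP; against a gap's 0.2 kcal/mol, a barrier's own median move is 0.6 kcal/mol: twice as much or more; what is counted is what the change of level does to a pair's gap, not the error of either level.

This pair's own move of the gap, 0.5 kcal/mol, lies beyond the 0.3 kcal/mol that covers eight cases of ten; the pair's order holds: the 2-pyridyl member has the lower barrier at M06-2X/def2-TZVP and at ωB97M-V/def2-TZVP.

How often such an estimate holds was counted on some computed cases of the class; for further cases it may hold less often.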